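Student: The same molecule can move either of its two formyl groups; which bonds change in each case, and how high does each barrier stand?

Look at the reactant as drawn, `[H]/[N:4]=[C:6](\[CH:2]=O)[C:1](=[CH2:3])[CH:7]=O`. An imine carbon, C6, carries an N-H nitrogen, N4, and one formyl group whose carbon is C2. C6 is also bonded to C1, and C1 bears a terminal methylene group, C3, and the other formyl group, whose carbon is C7. Each formyl carbon therefore has, three bonds away, an atom to which it might be handed over.

In channel 2, written `[H]/[N:4]=[C:6](\C=O)[C:1](=C)[CH:7]=O>>C=[C:1]=[C:6](C=O)[NH:4][CH:7]=O`, C7-N4 forms and C1-C7 breaks. The product `C=[C:1]=[C:6](C=O)[NH:4][CH:7]=O` has two cumulated carbon-carbon double bonds meeting at C1, and nitrogen, now singly bonded to C6, carries the formyl group. In channel 1, written `[H]/N=[C:6](\[CH:2]=O)[C:1](C=O)=[CH2:3]>>N=[C:6]=[C:1](C=O)[CH2:3][CH:2]=O`, C2-C3 forms and C6-C2 breaks. Its product `N=[C:6]=[C:1](C=O)[CH2:3][CH:2]=O` has C6 doubly bonded both to nitrogen and to C1, and C3 has become a saturated methylene carbon bearing the formyl group. In both channels the reacting atoms form a ring of four atoms at the transition state.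

What would one expect from the structures alone? The forecaster reasoned that the two channels are the same kind of event and that the difference should lie in the atom receiving the formyl group. It reasoned that the imine nitrogen has a lone pair that could add to the neighbouring carbonyl carbon, so that a transfer to nitrogen should be comparatively easy. The forecaster thought that the amide linkage made in channel 2 would stabilise that product. To the forecaster, C3 has no lone pair and could attack only by bending its double bond out of conjugation, and the product of channel 1 was thought to be less stabilised than an amide. The forecaster expected that channel 2 would have the clearly lower barrier.

Before any energy, the convention: unless something else is named, an energy here is an electronic energy at B3LYP-D3/TZVP in the gas phase, and a barrier is counted from the reactant as the data set optimised it on its own. The energies are the RGD1 data set's own, at B3LYP-D3/TZVP; the set assigned each saddle point to its reaction with a trained classifier and reports no path followed from any of them at a DFT level; bond orders and charges are ours, at B3LYP-D3(BJ)/def2-SVP on the data set's geometries. On which channel stands where, the blind forecast that channel 2 would have the lower barrier holds: the barrier in electronic energy at B3LYP-D3/TZVP in the gas phase (above the reactant as the data set optimised it on its own) on channel 2, 50.9 kcal/mol, is lower than that on channel 1, 69.8 kcal/mol. As for the size of the difference, the blind forecast of 9.0 kcal/mol for the gap by which channel 2 would lie below the other, both barriers taken in electronic energy at B3LYP-D3/TZVP in the gas phase (above the reactant as the data set optimised it on its own), came out 9.9 kcal/mol too small.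

Stated on its own terms, channel 2 has the lower barrier of the two channels told here, and the barrier in electronic energy at B3LYP-D3/TZVP in the gas phase (above the reactant as the data set optimised it on its own) of channel 2 lies 18.9 kcal/mol below that of channel 1. For the two product sides the calculation finds a reaction energy on channel 2 of -3.9 kcal/mol in electronic energy at B3LYP-D3/TZVP in the gas phase (between the molecules of the two sides, each as the data set optimised it on its own). Channel 1 shows a reaction energy on channel 1 of -2.9 kcal/mol in electronic energy at B3LYP-D3/TZVP in the gas phase (between the molecules of the two sides, each as the data set optimised it on its own).

Now to what the two saddle points look like inside. A word on terms: by bond order is meant the Wiberg bond order in the IAO basis, by charge the IAO charge, at B3LYP-D3(BJ)/def2-SVP on the data set's geometries. For both, the transition state is central in both channels. In channel 2, C7-N4 has made 62% of its change in bond order at the transition state of channel 2, and C1-C7 has made 45% of its change in bond order. Set side by side, at the transition state of channel 2, C7-N4 is further along than C1-C7. The migrating carbon and its two neighbours there carry a charge of 0.26 e on C7 at the transition state of channel 2, a charge of -0.26 e on N4 and a charge of -0.09 e on C1.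

In channel 1, C2-C3 has made 43% of its change in bond order at the transition state of channel 1, and C6-C2 has made 62% of its change in bond order. For this pair, C6-C2 is further along than C2-C3 at the transition state of channel 1. The corresponding three atoms of channel 1 have a charge of 0.21 e on C2 at the transition state of channel 1, a charge of -0.36 e on C3 and a charge of 0.13 e on C6.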